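The bonds to follow carry their labels in this drawing: `CCOC(=O)[C:4]1=[CH:9][C:8](=O)[C@@H:7]1[Si](C)(C)C>>CCOC(=O)/[C:4]([CH:9]=[C:8]=O)=[CH:7]/[Si](C)(C)C`. C8-C7 breaks, and the four-membered ring opens. C8-C9 rises to a double bond. C4-C7 rises to a double bond. C9-C4 drops to a single bond. Apart from C8-C7, every change is a change of bond order between atoms that were already joined, and no new bond forms between atoms that started apart. C8 keeps its oxygen, C4 keeps the ester group and C7 keeps the trimethylsilyl group. On the right-hand side the ring is gone, and an open chain ends in the carbon-carbon-oxygen unit at C9 and C8.

The step drawn here, read from left to right, is an electrocyclic ring opening of a cyclobutenone to a vinylketene.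

As somebody who might want to make this ring, I have two plain questions. How high is the barrier to opening it? And how much does that figure depend on the level of theory chosen? The saddle point and the minima on both sides were optimised at B3LYP-D3(BJ)/def2-SVP, and every other level here is a single point on those structures. Before any number, a word on the counting: barriers are counted from the reactant at its lowest located minimum; unless something else is named they are given in electronic energy, in the gas phase, at B3LYP-D3(BJ)/def2-SVP.

Now the shifts, one level at a time, with the structures left as they are. As a start, set against B3LYP-D3(BJ)/def2-SVP, B3LYP/6-31G(d)//B3LYP-D3(BJ)/def2-SVP moves the barrier, counted from the reactant at its lowest located minimum, by 0.4 kcal/mol, which counts as about the same, both in electronic energy in the gas phase. Next, on those same structures, set against B3LYP-D3(BJ)/def2-SVP, M06-2X/6-311+G(d,p)//B3LYP-D3(BJ)/def2-SVP raises the barrier, counted from the reactant at its lowest located minimum, by 1.9 kcal/mol, both in electronic energy in the gas phase. For the third single point, set against B3LYP-D3(BJ)/def2-SVP, ωB97X-D/def2-TZVP//B3LYP-D3(BJ)/def2-SVP raises the barrier, counted from the reactant at its lowest located minimum, by 3.0 kcal/mol, both in electronic energy in the gas phase.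

That brings us to the height of the climb from the closed ring to the saddle point. In the calculation, keeping the structures of the saddle point and of the minima on both sides as B3LYP-D3(BJ)/def2-SVP gave them, the barrier in electronic energy above the reactant at its lowest located minimum in the gas phase is 22.7 kcal/mol at B3LYP-D3(BJ)/def2-SVP, 23.1 kcal/mol at B3LYP/6-31G(d), 24.6 kcal/mol at M06-2X/6-311+G(d,p) and 25.7 kcal/mol at ωB97X-D/def2-TZVP.

Now the other end of the path, the open chain set against the ring. For this pair of molecules the calculation gives a reaction energy of -7.2 kcal/mol in electronic energy between the separate, relaxed molecules of the two sides at B3LYP-D3(BJ)/def2-SVP in the gas phase. The first single point carries a reaction energy of -6.8 kcal/mol in electronic energy between the separate, relaxed molecules of the two sides at B3LYP/6-31G(d)//B3LYP-D3(BJ)/def2-SVP in the gas phase. The second carries a reaction energy of -5.7 kcal/mol in electronic energy between the separate, relaxed molecules of the two sides at M06-2X/6-311+G(d,p)//B3LYP-D3(BJ)/def2-SVP in the gas phase. The third carries a reaction energy of -4.2 kcal/mol in electronic energy between the separate, relaxed molecules of the two sides at ωB97X-D/def2-TZVP//B3LYP-D3(BJ)/def2-SVP in the gas phase.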